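`C[C:1]#[N+:8][O-:2].C[CH:9]=[S:6]`

A methyl group sits on C1 of acetonitrile oxide, `C[C:1]#[N+:8][O-:2]`, and C1 carries no other substituent. C1 is triple-bonded to N8, which bears a formal positive charge and is joined to O2, the terminal atom with a formal negative charge. In thioacetaldehyde, `C[CH:9]=[S:6]`, C9 bears a methyl group and one hydrogen and is double-bonded to S6, a terminal sulfur atom. Two bonds form between the molecules, each joining an end of the C1, N8, O2 chain to an atom of the thiocarbonyl group. C1-S6 forms between the carbon of the first molecule and the sulfur of the second, and O2-C9 forms between the oxygen of the first and the carbon of the second. In the same step, C1-N8 drops to a double bond and S6-C9 drops to a single bond. The product, `C[C:1]1=[N:8][O:2][C@@H:9](C)[S:6]1`, contains a new five-membered ring and has lost both formal charges; C9, now bonded to O2 and S6, is a stereocentre.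

As drawn, this reaction is a 1,3-dipolar cycloaddition of a nitrile oxide to a thiocarbonyl group; a card (the numbers of one class's reactions, counted together) of that class is counted over 34 such reactions that we have computed ourselves; without exception they pair a nitrile oxide with thioformaldehyde, a thioaldehyde whose thioformyl group stands on a saturated carbon or an aromatic ring, or a thioketone; each holds 5 to 10 non-hydrogen atoms in all. A barrier counts from the separated molecules; all energies are electronic, at ωB97M-V/def2-TZVP//B3LYP-D3(BJ)/def2-SVP in the gas phase. Half of the card's barriers lie under 2.5 kcal/mol, half over it; the middle eight tenths reach from 0.9 kcal/mol to 5.2 kcal/mol. Tried on its own members, each left out in turn, the median of the others misses the calculated barrier by 1.2 kcal/mol on the mean; 79% of these estimates lie within two kcal/mol. For this reaction, left out of the count, the card says 2.5 kcal/mol. Computed for this reaction itself, the barrier is 2.6 kcal/mol. Against the card's middle eight tenths this barrier lies inside the span. The estimate is 0.1 kcal/mol too low; this miss is smaller than the card's mean error, 1.2 kcal/mol. At the saddle point, C1-S6 measures 2.45 Å to 2.55 Å in eight of ten of the card's reactions, 2.49 Å by the card's estimate and 2.48 Å in the calculation; O2-C9 measures 2.28 Å to 2.46 Å in eight of ten of the card's reactions, 2.36 Å by the card's estimate and 2.27 Å in the calculation.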